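Let us start with what the drawing tells us. We have two dienes on the board, `[CH2:7]=[CH:8]/[CH:3]=[CH:4]/OC` and `[CH2:7]=[CH:8][CH:3]=[CH2:4]`, and each meets `C[N:6]=[O:5]`. The methoxy member carries a methoxy group on C4, and the hydrogen member carries hydrogen there. Nothing else differs between the two. Two bonds form, C7-N6 at one end of the diene and C4-O5 at the other. The group sits directly on a reacting atom. C8-C3 rises to a double bond, while C7-C8 and C3-C4 drop to single bonds, and N6-O5 drops to a single bond as well. In both products the ring has six atoms, with N6 and O5 bonded to each other.

What would one expect from these drawings? The forecaster reasoned that the nitroso compound would draw electron density out of the diene. To the forecaster, a methoxy group on C4 would push density through the diene toward C7. It reasoned that positive character arising on the diene would be relayed back to C4, where the methoxy oxygen could ease it with a lone pair. It also expected the group to stabilise the diene itself and to eat up some of the gain before the transition state. The forecaster concluded that the methoxy member would have the lower barrier, and it guessed a size for the gap.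

Before any energy goes on the board, we note that the level is ωB97M-V/def2-TZVP//B3LYP-D3(BJ)/def2-SVP in the gas phase and the energies are given in electronic energy, unless something else is named; a barrier is counted from the separated molecules. The members are compared by their exo transition states, and the endo ones are left out. On direction, the blind forecast that the methoxy member would have the lower barrier holds: the barrier in electronic energy above the separated molecules at ωB97M-V/def2-TZVP//B3LYP-D3(BJ)/def2-SVP in the gas phase for the hydrogen member, 21.9 kcal/mol, is higher than that for the methoxy member, 19.7 kcal/mol. In the calculation, the barrier in electronic energy above the separated molecules at ωB97M-V/def2-TZVP//B3LYP-D3(BJ)/def2-SVP in the gas phase of the methoxy member lies 2.2 kcal/mol below that of the hydrogen member. The blind forecast of 4.0 kcal/mol for the gap by which the methoxy member would lie below the other, both barriers taken in electronic energy above the separated molecules at ωB97M-V/def2-TZVP//B3LYP-D3(BJ)/def2-SVP in the gas phase, came out 1.8 kcal/mol too large, which counts as a hit.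

Now we look at the two saddle points and take the bonds one at a time. We fix one convention for this: by bond order is meant the Wiberg bond order in the IAO basis, by charge the IAO charge, at B3LYP-D3(BJ)/def2-SVP. We begin where the group sits, at the bond closing onto C4. The optimised structures have C4-O5 measuring 2.26 Å at the transition state of the methoxy member and C4-O5 measuring 2.29 Å at the transition state of the hydrogen member. Then we go to the other end of the diene, and there the two members are about the same in the C7-N6 distance and the charge on C7, all at the transition state. Each member also tells us how its two new bonds stand against each other: at the transition state of the methoxy member, C7-N6 is further along than C4-O5, and at the transition state of the hydrogen member, C7-N6 is further along than C4-O5. Along the path, the transition state is early in both members. At the far side of the step, the reaction energy in electronic energy between the separate, relaxed molecules of the two sides at ωB97M-V/def2-TZVP//B3LYP-D3(BJ)/def2-SVP in the gas phase for the hydrogen member, -35.2 kcal/mol, is higher than that for the methoxy member, -37.1 kcal/mol.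

Now the reacting atoms, beginning with the carbon that carries the group. The charge on C4 at the transition state of the methoxy member, 0.13 e, is more positive than that at the transition state of the hydrogen member, -0.24 e. Across the nitroso unit we read N6 next. The charge on N6 at the transition state of the hydrogen member, 0.06 e, is more positive than that at the transition state of the methoxy member, 0.03 e. We close with O5, the atom bonded to C4 in the product. The charge on O5 at the transition state of the methoxy member, -0.35 e, is more negative than that at the transition state of the hydrogen member, -0.30 e. Does the charge on O5 go along with the barrier here? In this pair the lower barrier in electronic energy above the separated molecules at ωB97M-V/def2-TZVP//B3LYP-D3(BJ)/def2-SVP in the gas phase goes with the more negative charge on O5 at the transition state.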